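`CC(=O)[C:8]#[N+:3][S-:1].CC[C:5]#[C:7]C(=O)OC`

Study notes, isothiazole closure. Groups on the reacting atoms, straight off the drawing: the nitrile sulfide carries an acetyl group on C8, and C8 is triple-bonded to N3. N3 bears the formal plus charge, and S1, bonded to N3 alone, bears the formal minus charge. The alkyne has an ethyl group on C5 and a methyl ester group on C7, with C5 and C7 joined by the triple bond. So each alkyne carbon carries a substituent, and the carbon end of the nitrile sulfide carries the ketone carbonyl of the acetyl group. The full step with labels: `CC(=O)[C:8]#[N+:3][S-:1].CC[C:5]#[C:7]C(=O)OC>>CC[c:5]1[s:1][n:3][c:8](C(C)=O)[c:7]1C(=O)OC`.

Now walk through what the drawing demands. The chain C8, N3, S1 has two ends, C8 and S1, and the alkyne has two ends, C5 and C7. Joining end to end closes a ring. The ring of the product has five atoms, with sulfur and nitrogen as neighbours. The new bonds are C8-C7 and S1-C5, so two bonds form, with sulfur on the ethyl-bearing carbon and the acetyl-bearing carbon on the ester-bearing carbon. Read round the product: S1, N3, C8, C7, C5, and back to S1. The ethyl group stays on C5, now beside sulfur. The acetyl group stays on C8, now beside nitrogen. C7, holding the ester group, lies between C8 and C5, so acetyl and ester stand on neighbouring ring carbons. The product is drawn with no formal charges. Every heavy atom of both reactants appears in the product, so the step as drawn has no by-product. How high is the saddle point between these reactants and this ring?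

No structure was relaxed in a solvent: each number there rests on single points at the gas-phase geometries and is set against the gas phase; energies are electronic, at B3LYP-D3(BJ)/def2-SVP, the barrier counted from the complex of the two partners; 0.5 kcal/mol or less counts as about the same. The calculation finds a barrier of 14.1 kcal/mol in the gas phase. The conductor-like model lowers the barrier by 0.2 kcal/mol in acetonitrile and lowers it by 0.1 kcal/mol in toluene: both count as about the same as in the gas phase. SMD raises the barrier by 0.3 kcal/mol in acetonitrile and raises it by 0.4 kcal/mol in toluene: both count as about the same as in the gas phase. The conductor-like model and SMD lie within 0.5 kcal/mol of each other in the barrier, for each solvent. The charges are IAO charges. The labelled atoms are S1, N3 and C8 of the nitrile sulfide and C5 and C7 of the alkyne; C8-C7 and S1-C5 form, and C8-N3 and C7-C5, drawn triple in the reactants, are ring bonds in the product. Signs aside, the labelled atoms bear about as much charge at the transition state as at the reactant end of the path. Of every 100 steps computed alike whose labelled atoms bear about as much charge, signs aside, at the transition state, acetonitrile in the conductor-like model lowers the barrier in 48, leaves it about the same in 35 and raises it in 17: this step is one of the 35 with about the same barrier; in SMD acetonitrile leaves this step's barrier about the same.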